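Which bonds change in the step `C[CH:3](C)[CH:4]=O.N/[CH:7]=[CH:9]\N>>C[CH:3](C)[C@@H:7](N)[C@@H:9](N)[CH:4]=O`, and what does its barrier say for a further step of the same kind?

At the saddle point the reacting atoms C3, C4, C9 and C7 form a ring of four atoms. Two carbon-carbon bonds form, a carbon-carbon bond breaks and a carbon-carbon double bond becomes a single bond: this pattern the step shares with the other members of its class, steps that start from two molecules, all from a public data set, all recomputed at one level. Membership goes by the changing bonds and by which of them share an atom, not by what else the molecules bear; the largest member has 10 non-hydrogen atoms.

One molecule, `C[CH:3](C)[CH:4]=O`, is an aldehyde. Its carbonyl carbon C4 bears the oxygen, one hydrogen and C3, and C3 bears two methyl groups and one hydrogen. The other molecule, `N/[CH:7]=[CH:9]\N`, is an alkene with an amino group and one hydrogen on each of its carbons, C7 and C9; the two amino groups are drawn cis across the double bond. All four reacting atoms are carbon, and each bears one hydrogen. C3-C4 breaks, and its two ends add across the double bond: C3-C7 forms at one alkene carbon and C4-C9 forms at the other. C9-C7 drops to a single bond. In the product, `C[CH:3](C)[C@@H:7](N)[C@@H:9](N)[CH:4]=O`, the new chain reads C3, C7, C9, C4. C7 and C9 are now saturated carbons, each drawn as a stereocentre with its amino group and hydrogen. C3, with its two methyl groups, now stands on C7, and C4, still an aldehyde carbon, now stands on C9.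

Both barriers count from the separated molecules, at B3LYP-D3(BJ)/def2-SVP, with geometries and harmonic frequencies of that level, as ideal gases at 298.15 K and 1 atm each; in this class two molecules meet at the saddle point. To reach a free energy of activation the electronic barrier is corrected for zero-point energy, for thermal enthalpy and, through minus the temperature times its change, for entropy. In electronic energy the barrier is 42.8 kcal/mol, in free energy 58.7 kcal/mol: this step's correction comes to +15.9 kcal/mol. The entropy term alone comes to +15.5 kcal/mol: at the saddle point two molecules move as one unit, and free motion has turned into vibration. +13.8 kcal/mol is the median correction over 186 of the class's steps, and +12.2 kcal/mol to +15.2 kcal/mol holds four in five of them; the step told here lies over that range. An estimate for a further step of the class: its electronic barrier and 13.8 kcal/mol on top, give or take 1.6 kcal/mol; at least four counted steps in five bear that out. Tried on this step: 42.8 kcal/mol and 13.8 kcal/mol add up to 56.6 kcal/mol; the calculation gives 58.7 kcal/mol: 2.1 kcal/mol off, outside the margin. This step's electronic barrier is better taken from ωB97M-V/def2-TZVP, which on the same geometries gives 50.0 kcal/mol.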